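A: How high is the barrier in this step?

B: Take the drawing first. `[Pd:4]<-1([Br:1])(<-[CH2:3]=[CH2:5]1)([c:6]1ncc(CN2CCN3[C@](C)(O)[C@@H](C([N+](=O)[O-])=C23)O)cc1)<-[P:2](C)(C)c1ccccc1>>[Pd:4]<-12([Br:1])(<-[c:6]3(ncc(CN4C5=C([C@H]([C@](O)(C)N5CC4)O)[N+]([O-])=O)c[cH]31)[CH2:5][CH2:3]2)<-[P:2](C)(c1ccccc1)C`. OrbMol v2 (a neural network potential) yielded the energies and coordinates.

A: How do I read the marks around the metal?

B: Arrows in the drawing mark ligand atoms that lend electrons to the metal, and neighbouring carbons with arrows are held side-on as one unit. At the start Pd4 carries dimethylphenylphosphine and bromide. The alkene C3-C5 also sits on Pd4, and C6 belongs to a pyridine ring, bonded to the ring nitrogen. A methylene link joins that ring to a fused bicyclic amine carrying a nitro group.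

A: What happens to these groups?

B: What happens here is the shift of an aryl carbon from palladium to a bound alkene. In the drawing C6-C5 forms while Pd4-C5 breaks and Pd4-C6 loosens.

A: Which atoms stand opposite each other, and how does the alkene lie?

B: At the start C6 stands across Pd4 from Br1, at the end C3 from P2, and no rearranged form was calculated. At the start the alkene already lies in the plane of the other ligands, and the cost of turning it from an upright form is not counted. At the end the ring that moved is held side-on by Pd4, through C6 and a neighbouring carbon, drawn as two arrows.

A: What did the forecast say?

B: The forecaster had the drawing, the kind of step, the method and a note on the starting form, and no number. The forecaster read the metal as a neutral centre, with a weak, electronegative partner opposite the aryl carbon, and mistakenly took this to leave the aryl group fairly labile, though a weak partner in that position leaves the metal-aryl bond stronger. The alkene seemed well aligned for migration, yet the strong donor opposite it and a metal less electrophilic than a cationic one argued for a moderate barrier. The pyridyl carbon beside the ring nitrogen looked electron-poor and firmly held, which made its shift a little harder than that of a phenyl group, and the distant bicyclic substituent seemed to matter little in energy. At the transition state the forecaster pictured the ipso carbon still bonded while it shifted, its tie to palladium stretched only slightly. The forecaster judged the exchange of an alkene pi bond and a metal-aryl bond for a carbon-carbon sigma bond and a metal-alkyl bond favourable, and reasoned that the vacated site was only partly refilled by side-on contact with the ring, which moderated the exothermicity.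

A: What did the calculation find along the path?

B: In the starting form C6-C5 is 2.68 Å, at the top of the barrier 1.92 Å, in the final form 1.51 Å. Pd4-C6 runs from 2.00 Å in the starting form to 2.11 Å at the top of the barrier. Pd4-C5 is 2.34 Å in the starting form, 2.29 Å at the top of the barrier and 2.72 Å in the final form. At the top of the barrier Pd4-C3 is 2.07 Å, in the final form 2.04 Å. C3-C5 moves from 1.35 Å in the starting form to 1.43 Å at the top of the barrier and to 1.52 Å in the final form. In the starting form Pd4-P2 is 2.28 Å, at the top of the barrier 2.34 Å, in the final form 2.42 Å. In the starting form Pd4-Br1 is 2.55 Å, at the top of the barrier 2.47 Å, in the final form 2.44 Å. At the top of the barrier the angle P2-Pd4-Br1 comes to 90°; it is 88° in the starting form and 91° in the final form. OrbMol v2 aims to copy ωB97M-V/def2-TZVPD, and a small network taught at that level on similar steps corrected the electronic energies.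

A: And the energies?

B: Barriers count from the starting form, as gas-phase electronic energy, if nothing else is said. The calculation yields a saddle point 15.1 kcal/mol above the start in electronic energy. The path began from one initial conformer. The step also carries a barrier of 17.0 kcal/mol in free energy (298 K, one atmosphere, Grimme's treatment of low modes). Thermal terms come from the potential without the correction. Counted from the start, the final form is 5.0 kcal/mol lower in electronic energy. In free energy at 298 K the end lies at -3.6 kcal/mol against the start. The final form faces a barrier that comes to 20.1 kcal/mol in electronic energy for the way back. Only this step of the cycle was calculated.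

A: How did the forecast fare?

B: The guess for the barrier in electronic energy, 19.0 kcal/mol, was 3.9 kcal/mol too high. On the end minus the start in electronic energy the forecaster said -12.0 kcal/mol, which is 7.0 kcal/mol too low. On C6-C5 at the transition state the forecaster said 2.00 Å, which is 0.08 Å too long. The guess of 2.11 Å for Pd4-C6 in the transition state met the computed value.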